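`CC(=O)OC[C:10](=[C:5]=[O:9])[C:8](C)=[O:2].[CH2:4]=[O:3]`

The left side of the reaction holds a ketene with two groups on C10, and formaldehyde: `CC(=O)OC[C:10](=[C:5]=[O:9])[C:8](C)=[O:2].[CH2:4]=[O:3]>>CC(=O)OC[C:10]1=[C:8](C)[O:2][CH2:4][O:3][C:5]1=[O:9]`. As drawn, from left to right, this step is a [4+2] cycloaddition of an alpha-oxoketene with a carbonyl compound to a 1,3-dioxin-4-one.

What sits at each reacting atom? C5 is the ketene carbon, with O9 doubly bonded to it on one side and C10 doubly bonded to it on the other. C10 carries an acetoxymethyl group and an acetyl group, whose carbonyl carbon is C8. C8 bears a methyl group and is doubly bonded to O2. Formaldehyde brings C4, with two hydrogens and no other substituent, doubly bonded to O3.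

Which bonds are new? Two bonds form: O2-C4 joins the acetyl oxygen to the formaldehyde carbon, and C5-O3 joins the ketene carbon to the formaldehyde oxygen.

What becomes of the drawn double bonds? C10-C5 drops to a single bond, O2-C8 drops to a single bond, and C4-O3 drops to a single bond. C8-C10 rises to a double bond.

What does the product hold? Its six-membered ring contains C4 as a methylene carbon between O2 and O3, and C5 as a carbonyl carbon bonded to O3, O9 and C10.

No structure was relaxed in a solvent model: each such model acts on the gas-phase geometries as they are; barriers are told in electronic energy, at B3LYP-D3(BJ)/def2-SVP; a barrier is counted from the separated molecules. In the gas phase this step's barrier is 2.7 kcal/mol; in a conductor-like polarizable continuum model of acetonitrile it is 5.7 kcal/mol, a shift of +3.0 kcal/mol with the change of medium. Among the steps counted for the class, 86 in all, the median shift of the barrier is +2.6 kcal/mol; eight of ten lie between +1.2 kcal/mol and +3.4 kcal/mol; this step belongs to those counted and lies within that span. As for a further step of this class, its barrier in the gas phase plus 2.6 kcal/mol stands for the one in the conductor-like model of acetonitrile, the margin being 1.4 kcal/mol, the span's greatest distance from the median; no error of a continuum model is in that margin, only the spread of the shift; the margin of this class is larger than half of its median shift (1.4 kcal/mol against 2.6 kcal/mol): in eight of ten counted steps the barrier shifts the same way, by +1.2 kcal/mol at one end and +3.4 kcal/mol at the other. Carried out on this step, the rule gives 2.7 kcal/mol plus 2.6 kcal/mol, that is 5.3 kcal/mol; computed in the conductor-like model of acetonitrile, the barrier is 5.7 kcal/mol; the two lie 0.4 kcal/mol apart, inside the margin; had nothing been added, 3.0 kcal/mol would lie between the two.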